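The reactant `CCOc1ccc(-[c:7]2[n:2][s:1][c:8](=O)[o:4]2)cc1` is a five-membered ring with a para-ethoxyphenyl substituent. That substituent sits on C7, whose ring neighbours are N2 and O4. C8, the other ring carbon, stands between S1 and O4 and carries an exocyclic carbonyl oxygen. S1 has N2 and C8 as its neighbours. The step as drawn is `CCOc1ccc(-[c:7]2[n:2][s:1][c:8](=O)[o:4]2)cc1>>CCOc1ccc([C:7]#[N+:2][S-:1])cc1.O=[C:8]=[O:4]`. As drawn, from left to right, this step is a loss of carbon dioxide from a 1,3,4-oxathiazol-2-one to a nitrile sulfide.

One molecule stands on the left and two on the right. The reactant carries no formal charges. The first product, `CCOc1ccc([C:7]#[N+:2][S-:1])cc1`, is the nitrile sulfide: C7 is bonded to the para-ethoxyphenyl group and to N2, and C7-N2 is drawn as a triple bond. N2 bears a formal positive charge. S1 bears a formal negative charge and is a terminal atom, with N2 as its one neighbour. The second product, `O=[C:8]=[O:4]`, is carbon dioxide, in which C8 holds its carbonyl oxygen and O4, each by a double bond. The bond C7-O4 breaks, and the bond S1-C8 breaks. These two breaks open the ring at two separate places and divide it into the two product molecules. O4 has lost its link to C7, and C8-O4 rises to a double bond. No pair of atoms that stands apart in the reactant is joined in either product.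

All energies are electronic energies in the gas phase; each reaction energy is taken between the separate, relaxed molecules of the two sides; only the level of the energy changes: the geometries are those of B3LYP-D3(BJ)/def2-SVP. The reaction energy of this step is 13.9 kcal/mol at B3LYP-D3(BJ)/def2-SVP, 20.6 kcal/mol at ωB97M-V/def2-TZVP: the reaction energy shifts by +6.7 kcal/mol. Among the 261 steps counted for this class, shifts run from +6.1 kcal/mol to +9.0 kcal/mol in eight cases of ten, with a median of +7.5 kcal/mol; this step, one of those counted, lies inside that span. As to a further step of the class, the estimate of the reaction energy at ωB97M-V/def2-TZVP is the value at B3LYP-D3(BJ)/def2-SVP plus 7.5 kcal/mol, usually to within 1.5 kcal/mol, that span's farthest reach from its median; what the margin covers is the shift's spread among the counted steps, not the error of either level. This step by the rule: 13.9 kcal/mol plus 7.5 kcal/mol comes to 21.4 kcal/mol, where ωB97M-V/def2-TZVP gives 20.6 kcal/mol; the difference, 0.8 kcal/mol, is inside the margin.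

How often such an estimate holds was counted on some computed cases of the class; for further cases it may hold less often.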